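`C[C@@:11]12[N:2]=[N:3][C@@H:6]([N:5]=[N:9]1)[C:1](C)=[C:4]2C(F)(F)F`

The labels C11, N9, N5 and C6 mark the bonds to look for in the reaction `C[C@@:11]12[N:2]=[N:3][C@@H:6]([N:5]=[N:9]1)[C:1](C)=[C:4]2C(F)(F)F>>C[c:11]1[n:2][n:3][cH:6][c:1](C)[c:4]1C(F)(F)F.[N:5]#[N:9]`. The step drawn here, read from left to right, is a retro-Diels-Alder loss of dinitrogen from the bicyclic adduct of an azine and an alkyne. The reactant is a bicycle whose two bridgehead atoms, C11 and C6, are linked by three bridges of two atoms each: N2 and N3 joined by a double bond, N9 and N5 joined by a double bond, and C4 and C1 joined by a double bond. C11 carries a methyl group and C6 a hydrogen; C1 carries a methyl group and C4 the trifluoromethyl group. The bonds C11-N9 and N5-C6 break, and the bridge of N9 and N5 leaves as dinitrogen, the second product, in which N9-N5 is a triple bond. The drawing shows no new bond between atoms that were apart in the reactant. What is new on the product side is the bonding within the remaining ring of C11, N2, N3, C6, C1 and C4, a six-membered ring with two adjacent nitrogens, drawn as one conjugated ring: C11-N2, C11-C4, C6-N3 and C6-C1, each single in the reactant, and N3-N2 and C4-C1, double there, all become bonds of that ring. Electronic energies in the gas phase are used throughout; both levels are run on one set of geometries, from B3LYP-D3(BJ)/def2-SVP; a reaction energy is the difference between the separate, relaxed molecules of the two sides. At B3LYP-D3(BJ)/def2-SVP this step's reaction energy is -56.7 kcal/mol; at B3LYP-D3(BJ)/def2-TZVP it is -60.8 kcal/mol; the shift is -4.1 kcal/mol. Over 44 counted steps of this class, the same change of level shifts the reaction energy by -4.2 kcal/mol in the median, by -4.5 kcal/mol to -4.0 kcal/mol in eight of ten; this step is among those counted and lies inside that span. With a further step of this class in hand, the reaction energy at B3LYP-D3(BJ)/def2-TZVP is estimated as the one at B3LYP-D3(BJ)/def2-SVP less 4.2 kcal/mol; the margin is 0.3 kcal/mol, as far as that span reaches from the median; it is the shift's spread that the margin measures: how near either level comes to the true value is another matter. This step by the rule: -56.7 kcal/mol less 4.2 kcal/mol comes to -60.9 kcal/mol, where B3LYP-D3(BJ)/def2-TZVP gives -60.8 kcal/mol, 0.1 kcal/mol away, inside the margin.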